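`C/[CH:7]=[CH:1]/[CH:4]=[CH:3]/Cl.FC(F)(F)[CH:5]=[O:2]>>C[C@H:7]1[CH:1]=[CH:4][C@@H:3](Cl)[O:2][C@@H:5]1C(F)(F)F`

`CO/[CH:3]=[CH:4]/[CH:1]=[CH:7]/C.FC(F)(F)[CH:5]=[O:2]>>CO[C@@H:3]1[CH:4]=[CH:1][C@H:7](C)[C@@H:5](C(F)(F)F)[O:2]1`

Each of the two reactions drawn here, read from left to right, is a hetero-Diels-Alder reaction of a diene with a heterodienophile.

One group is the whole difference between the two structures: C3 carries a chlorine atom in the chloro member and a methoxy group, bound through its oxygen, in the methoxy member. Everything else is shared. Each diene is a five-carbon chain: a methyl group on C7, then the double bonds C7-C1 and C4-C3, joined by the single bond C1-C4. The partner in both reactions is trifluoroacetaldehyde, with the carbonyl bond C5-O2 and a trifluoromethyl group on C5.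

Two bonds form: C7-C5 joins the methyl-bearing end of the diene to the carbonyl carbon, and C3-O2 joins its other end to the carbonyl oxygen. No bond breaks outright. C7-C1, C4-C3 and C5-O2 each drop to a single bond, and C1-C4 rises to a double bond. The varied group sits directly on a reacting atom: C3 takes on the new bond to O2 and keeps its chlorine or methoxy group. Each product is a ring of six atoms with O2 as its one oxygen, the methyl group on C7 and the trifluoromethyl group on the neighbouring C5.

Either member's barrier starts from the separated molecules; gaps of 1.0 kcal/mol or less are left uncalled; the geometries come from the gas phase for both media; every barrier below is an electronic energy at B3LYP-D3(BJ)/def2-SVP. The members are compared by their exo transition states, and the endo ones are left out.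

The barriers in the gas phase are 12.8 kcal/mol for the chloro member and 5.1 kcal/mol for the methoxy member: the two lie 7.7 kcal/mol apart, and the methoxy member has the lower barrier.

In a conductor-like polarizable continuum model of toluene the calculation gives 13.2 kcal/mol for the chloro member and 5.5 kcal/mol for the methoxy member, a gap of 7.7 kcal/mol with the methoxy member as the lower.

Set against the gas phase, the conductor-like model of toluene moves the chloro member's barrier by +0.4 kcal/mol and the methoxy member's by +0.4 kcal/mol: taken as the methoxy member's barrier less the chloro member's, the gap is -7.7 kcal/mol before the change and after, no move to the tenth.

For the 507 pairs counted in this class, which 515 reactions make up, the sizes of the moves have these medians: 0.5 kcal/mol for a barrier, 0.3 kcal/mol for a gap; for eight of ten gaps the move is 0.7 kcal/mol or less; counted over the 355 pairs whose gap is called in the gas phase: the same order in the conductor-like model of toluene in 337, the other order in none, too close to call in 18; this pair is one of those counted.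

As for a further pair of this class, take the gap in the gas phase as the estimate of the gap in the conductor-like model of toluene, usually to within 0.7 kcal/mol; a barrier by itself moves by 0.5 kcal/mol in the median, more than a gap (0.3 kcal/mol) but less than twice as far; these numbers are on the change of medium alone, not on how true the continuum model is.

The gap of this pair moves by 0.0 kcal/mol, which lies within the 0.7 kcal/mol of eight in ten; the order of the two holds, with the methoxy member the lower in the gas phase as in the conductor-like model of toluene.

How often such an estimate holds was counted on some computed cases of the class; for further cases it may hold less often.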